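The question is what "the barrier" of this step means when one saddle point can carry several correct numbers. On the left stands `C[C:1]1=[CH:13][CH2:3][CH2:6][CH:11]=[C:8]1F`, a six-membered ring with a methyl group on C1 and a fluorine on C8, two neighbouring ring carbons. C13 is bonded to C1 and C11 to C8, and these two carbons flank the methylene carbons C3 and C6, which are bonded to each other. C3 carries H3 and C6 carries H6. Beside it stands `CN1C(=O)[CH:4]=[CH:2]C1=O`, a five-membered ring with a methyl group on nitrogen and two carbonyl groups. C4 and C2 are its double-bonded pair, each bearing one hydrogen and each bonded to a carbonyl carbon. The right side holds `C[c:1]1[cH:13][cH:3][cH:6][cH:11][c:8]1F` and `CN1C(=O)[CH2:4][CH2:2]C1=O`. Reading across, H3-C3 and C6-H6 break, while H3-C4 and H6-C2 form. C4-C2 drops to a single bond, and C3-C6 gains double-bond character.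

As drawn, from left to right, this step is a transfer of two hydrogens from a dihydroarene to an alkene, drawn as one step.

How high does the saddle point lie? How far does that number move on the same geometries at other levels of theory? How far does it move in a continuum solvent? And where does the step lead?

Unless something else is named, barriers are counted from the separated molecules and given in electronic energy, in the gas phase, at ωB97M-V/def2-TZVP//B3LYP-D3(BJ)/def2-SVP. For this saddle point the calculation finds a barrier that comes to 26.4 kcal/mol in electronic energy above the separated molecules at ωB97M-V/def2-TZVP//B3LYP-D3(BJ)/def2-SVP in the gas phase.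

Now the level of theory. With the saddle point and the minima on both sides kept as optimised at B3LYP-D3(BJ)/def2-SVP, the barrier in electronic energy above the separated molecules in the gas phase comes to 14.3 kcal/mol at B3LYP-D3(BJ)/def2-SVP, 19.6 kcal/mol at B3LYP-D3(BJ)/def2-TZVP, 22.9 kcal/mol at M06-2X/6-31G(d), 25.3 kcal/mol at M06-2X/def2-TZVP and 26.4 kcal/mol at ωB97M-V/def2-TZVP. Set against the level of the geometry itself, going from B3LYP-D3(BJ)/def2-SVP to B3LYP-D3(BJ)/def2-TZVP//B3LYP-D3(BJ)/def2-SVP, in electronic energy in the gas phase, raises the barrier, counted from the separated molecules, by 5.3 kcal/mol. The second comparison is with a different functional and a different basis set: going from B3LYP-D3(BJ)/def2-SVP to M06-2X/6-31G(d)//B3LYP-D3(BJ)/def2-SVP, in electronic energy in the gas phase, raises the barrier, counted from the separated molecules, by 8.6 kcal/mol. In the third comparison, going from B3LYP-D3(BJ)/def2-SVP to M06-2X/def2-TZVP//B3LYP-D3(BJ)/def2-SVP, in electronic energy in the gas phase, raises the barrier, counted from the separated molecules, by 11.0 kcal/mol.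

The solvent comparisons come last. Their starting point is a barrier that comes to 14.3 kcal/mol in electronic energy above the separated molecules at B3LYP-D3(BJ)/def2-SVP in the gas phase. Four continuum treatments stand on the same geometries. Going from the gas phase to a conductor-like polarizable continuum model of acetonitrile at B3LYP-D3(BJ)/def2-SVP, in electronic energy, moves the barrier, counted from the separated molecules, by 0.5 kcal/mol: the two values count as about the same, and going from the gas phase to the SMD (solvation model based on density) continuum model of acetonitrile at B3LYP-D3(BJ)/def2-SVP, in electronic energy, moves the barrier, counted from the separated molecules, by 0.4 kcal/mol: the two values count as about the same. Going from the gas phase to a conductor-like polarizable continuum model of toluene at B3LYP-D3(BJ)/def2-SVP, in electronic energy, moves the barrier, counted from the separated molecules, by 0.3 kcal/mol: the two values count as about the same, whereas going from the gas phase to the SMD (solvation model based on density) continuum model of toluene at B3LYP-D3(BJ)/def2-SVP, in electronic energy, raises the barrier, counted from the separated molecules, by 1.4 kcal/mol.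

That leaves the end of the path. The step has a reaction energy of -42.3 kcal/mol in electronic energy between the minima at the two ends of the path at B3LYP-D3(BJ)/def2-SVP in the gas phase. The same step has a reaction energy of -42.1 kcal/mol in electronic energy between the minima at the two ends of the path at ωB97M-V/def2-TZVP//B3LYP-D3(BJ)/def2-SVP in the gas phase.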